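Let us begin with what is drawn on the board: `[CH:3](=[CH2:9])CN[C@@H]1c2c(O)noc2CCC1.c1c(ccc(c1)[C:5]#[N+:8][O-:7])F>>[N:8]1[O:7][C@@H:3](CN[C@@H]2c3c(CCC2)onc3O)[CH2:9][C:5]=1c1ccc(cc1)F`. On the left we have two molecules. The substrate carries a fused ring pair with a hydroxyl group, and one ring carbon bears a nitrogen. That nitrogen holds a three-carbon chain, with C3 doubly bonded to the terminal carbon C9. The fluorophenyl nitrile oxide is a chain of three atoms, C5 bonded to N8 and N8 to O7, with the fluorinated ring on C5. On the right, C9 is bonded to C5 and C3 to O7, so a new ring closes through C3, C9, C5, N8 and O7. Two bonds form, C9-C5 and C3-O7.

In kind, the step is a cycloaddition of a nitrile oxide to a terminal alkene.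

What can we make of this from the drawing? The forecaster saw the structures, the changing bonds, the method and the questions, but no number. The forecaster reasoned that both new bonds form in one step at unequal rates. The forecaster judged that the unsubstituted C9 would attack C5 ahead of the other pair. The forecaster thought C3-O7 would be the longer bond, given a looser oxygen partner and the aminomethyl branch on C3. For the height of the barrier, the forecaster pictured the nitrile oxide bending at C5 and N8 as it leaves its linear form. It reasoned that this distortion would be the main cost. It reasoned too that a high-energy dipole and a strongly exothermic addition would keep the barrier down. The forecaster also reasoned that in the gas phase the amine and hydroxyl hydrogens of the substrate could reach toward O7, and that this attraction would pull the apparent barrier down further.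

Let us turn to the calculation. Barriers are counted from the separated molecules, as gas-phase electronic energy. Energies and coordinates were taken from OrbMol v2, which is a neural network potential. The potential was trained to match ωB97M-V/def2-TZVPD. A small network taught on related steps at the potential's target DFT level corrected both geometries and energies.

Across the whole step we note a -55.1 kcal/mol reaction energy between the isolated, relaxed molecules of both sides. And how high is the saddle point? For the climb we have a barrier of 8.7 kcal/mol. The blind guess of 8.0 kcal/mol for the barrier was 0.7 kcal/mol too low. The barrier is that of one starting conformer.

Now we look inside the saddle point. GFN2-xTB provided the Wiberg bond orders and the charges. How far have the bonds changed? The two new bonds show a bond order of 0.26 for C9-C5 at the saddle and a bond order of 0.18 for C3-O7. For the neighbouring bonds, we read a bond order of 1.70 for C9-C3, a bond order of 2.08 for C5-N8 and a bond order of 1.36 for N8-O7. Which way does charge go between the two molecules? The substrate has given up electron density at the transition state, and the fluorophenyl nitrile oxide has taken up electron density at the transition state.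

That leaves the distances. The finished bonds give us a yardstick, with a C9-C5 length of 1.50 Å at the product end of the path and C3-O7 at 1.45 Å at the path's product end. Back at the transition state, the carbon-carbon contact shows C9-C5 measuring 2.17 Å in the transition state. The guess of 2.26 Å for C9-C5 was 0.09 Å too long. The carbon-oxygen contact shows C3-O7 at 2.32 Å at the saddle. The forecast of 2.42 Å for C3-O7 lay 0.10 Å too long.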